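Drawn with labels on the reacting atoms, `[H]/N=[C:6](/C)[NH2:12].N/[CH:14]=[CH:9]\N>>[H]/N=[C:6](/C)[C@@H:14](N)[CH:9](N)[NH2:12]` is the first reaction and `C[N:11]1C[C:8]1(N)[CH:1]=[CH2:13].[H][H]>>C[NH:11]C/[C:8](N)=[CH:1]/[CH3:13]` is the second reaction.

The first reaction takes an amidine and an alkene. The amidine is built on C6, a carbon that carries a methyl group, an imine nitrogen bearing one hydrogen, and the amino nitrogen N12. The alkene has just two carbons, C14 and C9, and each of them carries an amino group and one hydrogen. Comparing the two sides of the drawing atom by atom shows where each group goes. C6 keeps its methyl group and its imine nitrogen, yet it exchanges N12 for C14. Two bonds form and one breaks: C6-C14 forms, N12-C9 forms, and C6-N12 breaks. C9-C14 drops to a single bond, and the two carbons stay joined through it. In the drawing, the alkene carbons end up inserted between C6 and N12. The amino group N12 now stands on C9, which thereby bears two amino groups and one hydrogen. With the methyl group and C14 on it, C6 is now the carbon of an imine, and the amidine unit is gone. C14 carries four different groups in the product and is drawn with a defined configuration. The atoms C6, N12, C9 and C14 are the reacting atoms, and at the transition state they form a ring of four atoms. Each of the changing bonds is a side of that ring.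

The level is ωB97M-V/def2-TZVP on geometries from B3LYP-D3(BJ)/def2-SVP in the gas phase throughout; each barrier is counted from the separated molecules. A frequency calculation at B3LYP-D3(BJ)/def2-SVP gives the zero-point and thermal terms; the temperature is 298.15 K. The first reaction's barrier in kcal/mol: electronic energy 47.1; with zero-point energy 48.7; enthalpy 47.1; free energy (harmonic, 1 atm) 62.4; free energy (low modes after Grimme, 1 M) 60.4.

The second reaction starts from a hydrogen molecule, Ha-Hb, and an aziridine. The aziridine's ring of three atoms holds N11, C8 and a methylene carbon. N11 carries a methyl group. C8 carries an amino group and a vinyl group, whose carbons are C1, attached to the ring, and C13, the terminal methylene carbon. Two bonds form and two break: C13-Hb forms, N11-Ha forms, Ha-Hb breaks, and N11-C8 breaks. The ring opens at N11-C8, and the product is an open chain. C8-C1 rises to a double bond, and C13-C1 drops to a single bond, which shifts the alkene one position along the chain. C13, once a terminal methylene carbon, is now a methyl carbon holding Hb. N11, once a ring nitrogen, is now the nitrogen of a secondary amine holding Ha, with its methyl group still in place. C8 keeps its amino group, which now stands on the double bond, and the methylene carbon still links C8 to N11. The atoms of the hydrogen molecule thus end on opposite ends of the reacting chain. Ha, Hb, C13, C1, C8 and N11 are the reacting atoms, and at the transition state they form a ring of six atoms.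

From electronic energy to free energy, the second reaction's barrier in kcal/mol reads 51.7 (electronic energy), 53.1 (zero-point energy added), 51.3 (enthalpy), 60.0 (free energy, harmonic, 1 atm), 58.1 (free energy, low modes after Grimme, 1 M).

Moving the standard state from 1 atm to 1 M lowers both free-energy barriers by 1.9 kcal/mol at 298.15 K (RT ln 24.46): in each reaction two molecules become one saddle point. What is left of the last step once the standard state is set aside, about 0.0 in the first reaction and about 0.0 kcal/mol in the second, is the low modes' treatment after Grimme.

Read across the two drawings, each reaction breaks a carbon-nitrogen bond and each forms two new bonds. The reacting atoms number four in the first reaction and six in the second. A drawn ring stands among the starting materials of the second reaction alone. The first reaction ends with an imine and a carbon bearing two amino groups, the second with an alkene bearing an amino group and with a secondary amine. One point on which the two drawings part lies at the hydrogen atoms: one or more of the bonds that form or break in the second reaction end at a hydrogen atom, in the first reaction none does; both start from two molecules and end as one; the two are paired because their electronic barriers lie within 5.0 kcal/mol, their heavy atoms within three, they share no molecule and are not of one class. In electronic energy the second reaction's barrier is the higher by 4.6 kcal/mol; in free energy (low modes after Grimme, 1 M) the first reaction's is, by 2.3 kcal/mol: the order has turned round. Zero-point energy gives +0.2, the step to enthalpy +0.2, the step to free energy +6.6 and the last step -0.1 kcal/mol to the first reaction's barrier less the second's; a plus raises the first reaction's barrier against the second's. Of the four steps the step to free energy moves the gap most; among pairs of this kind (a hydrogen at the changing bonds in one reaction alone; both from two molecules to one) chosen as this one is, computed alike, in which one step leads at all, it is that step in 42 of every 100. Going from enthalpy to free energy (harmonic, 1 atm) moves the first reaction's barrier by +15.3 and the second reaction's by +8.7 kcal/mol: the first reaction's step is the higher by 6.6 kcal/mol. Of the first reaction's step of +15.3 kcal/mol from enthalpy to free energy (harmonic, 1 atm), translation gives +10.7, rotation +5.5, the vibrations -0.9 kcal/mol. The second reaction's step from enthalpy to free energy (harmonic, 1 atm), +8.7 kcal/mol, by its parts: +8.4 from translation, +0.9 from rotation, -0.6 kcal/mol from vibrations. The gap between the two steps comes from the motion of whole molecules (translation and rotation), 6.9 kcal/mol; 0.3 kcal/mol of it is taken back by the vibrations; in 82 of 100 pairs of this kind in which this step leads the larger of the two differences comes from the motion of whole molecules. In 67 of 100 pairs of this kind the zero-point step is the lower where a hydrogen is among the atoms whose bonds form or break; in this pair the two zero-point steps are about the same; here every pair of the kind is counted, whichever step leads, and only the two zero-point steps are compared.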